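The forecaster thought first of what it would cost to bend the alkyne and the azide into a reacting geometry in `c12n([C@H]3[C@@H]([C@](C#C)(O)[C@@H](CO)O3)O)cc([C:2]#[CH:1])c1c(N)ncn2.C1CCC(CC1)[N:9]=[N+:6]=[N-:3]>>C(#C)[C@@]1(O)[C@H](O[C@H]([C@@H]1O)n1cc(c2c1ncnc2N)-[c:2]1[n:3][n:6][n:9]([cH:1]1)C1CCCCC1)CO`. As drawn, the step is a cycloaddition of an azide to a terminal alkyne that gives the 1,4-triazole. The forecaster was given the structures, the bonds that change, the method and what was asked, but no number.

The substrate carries two alkyne groups: one on the sugar ring, which stands unchanged in the product, and one on the fused ring system, made up of C1 and C2. In the cyclohexyl azide, N9 bears the cyclohexyl group and N3 is the far nitrogen. C1-N9 and C2-N3 form, and a new ring closes through C1, C2, N3, N6 and N9.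

The forecaster reasoned that the bending cost should mainly set the barrier, and that orbital interaction should repay only part of it. It expected conjugation of the alkyne with the fused ring to lower the barrier slightly. The forecaster judged that ring electron-rich, and it expected less help than an acceptor group would give. It also reasoned that part of the conjugation should remain at the transition state. The forecaster assumed that the two molecules should attract each other before reaction, and that some of this attraction should be lost at the tight transition state. That loss should push the barrier up a little.

For the geometry, the forecaster reasoned that C1 has no substituent to resist approach, so C1-N9 should be the shorter of the two new bonds. It expected C2 to be reluctant to bend because of its conjugation with the fused ring, so C2-N3 should be somewhat longer.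

Now the calculation. The origin of both geometries and energies is a neural network potential named OrbMol v2. The potential stands in for ωB97M-V with def2-TZVPD. Geometries and energies both include a correction from a small network trained on like steps at the potential's target DFT level. Barriers count from the partners' complex, in gas-phase electronic energy.

The step as drawn carries a 29.6 kcal/mol barrier. The blind forecast of 24.0 kcal/mol for the barrier proved 5.6 kcal/mol too low. Across the whole step the computation gives a reaction energy of -62.0 kcal/mol, between the minima at either end. Just one starting conformer and arrangement of the partners was followed.

Next, the bonds themselves. GFN2-xTB supplied the Wiberg bond orders and the charges. In the product the new ring holds C1-N9 measuring 1.35 Å at the product end and C2-N3 measuring 1.36 Å in the path's last minimum. At the transition state the new bonds show a C1-N9 bond order of 0.28 at the transition state and a C2-N3 bond order of 0.26. The bonds of the alkyne and the azide carry a C1-C2 bond order of 2.49, an N9-N6 bond order of 1.46 and an N6-N3 bond order of 2.09.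

The optimised transition state has a C1-N9 separation of 2.08 Å at the saddle. The guess of 2.10 Å for C1-N9 ended up 0.02 Å too long. On the internal carbon, the computed geometry has a C2-N3 separation of 2.20 Å in the transition state. The forecast of 2.20 Å for C2-N3 proved right to the printed digit.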